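In the azide `Clc1cccc([N:7]=[N+:5]=[N-:9])c1`, N7 carries a benzene ring with a chlorine atom meta to the azide chain, and N9 is the open end of that chain. In the ketone `C=CC(=O)[CH:1]=[CH2:2]`, C1 is bonded directly to the carbonyl carbon and C2 is a terminal methylene end, while a second vinyl group sits on the far side of the carbonyl carbon. The step as drawn is `Clc1cccc([N:7]=[N+:5]=[N-:9])c1.C=CC(=O)[CH:1]=[CH2:2]>>C=CC(=O)[C@H:1]1[N:9]=[N:5][N:7](c2cccc(Cl)c2)[CH2:2]1`.

As drawn, from left to right, this step is a 1,3-dipolar cycloaddition of an azide to an alkene.

Bonds N7-C2 and N9-C1 form, and the product holds a five-membered ring of C1, C2, N7, N5 and N9. At the transition state the reacting atoms form a ring of five atoms, and the arrangement is s-cis: the carbonyl oxygen stands on the same side of its bond to C1 as the double bond C2-C1.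

The forecaster reasoned that the ketone made the alkene poor in electrons. The forecaster expected a good electronic match with the azide. The carbonyl group should reduce the barrier somewhat. The forecaster judged the chloro group too remote to matter much. The forecaster reasoned that two strong sigma bonds gained for two pi bonds should clearly release energy.

Unless something else is named, an energy here is an electronic energy at ωB97M-V/def2-TZVP on geometries from B3LYP-D3(BJ)/def2-SVP in the gas phase and a barrier is counted from the separated molecules. The calculation gives a barrier of 15.1 kcal/mol in electronic energy above the separated molecules at ωB97M-V/def2-TZVP//B3LYP-D3(BJ)/def2-SVP in the gas phase. The blind forecast of 19.0 kcal/mol for the barrier in electronic energy above the separated molecules at ωB97M-V/def2-TZVP//B3LYP-D3(BJ)/def2-SVP in the gas phase was 3.9 kcal/mol too high.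

The same saddle point carries other numbers, one for each kind of energy. The first correction gives a barrier of 16.1 kcal/mol in electronic energy with zero-point energy above the separated molecules at ωB97M-V/def2-TZVP//B3LYP-D3(BJ)/def2-SVP in the gas phase. The enthalpy of activation is the enthalpy of the transition state minus that of the separated molecules, which adds the thermal energy of motion to the zero-point energy. The step then shows a barrier of 15.7 kcal/mol in enthalpy above the separated molecules at ωB97M-V/def2-TZVP//B3LYP-D3(BJ)/def2-SVP in the gas phase. The climb next comes out as a barrier of 28.0 kcal/mol in free energy (harmonic, 1 atm) above the separated molecules at ωB97M-V/def2-TZVP//B3LYP-D3(BJ)/def2-SVP in the gas phase. A second treatment of the vibrations leads to a barrier of 29.4 kcal/mol in free energy (low modes after Grimme, 1 atm) above the separated molecules at ωB97M-V/def2-TZVP//B3LYP-D3(BJ)/def2-SVP in the gas phase. A change of standard state gives a barrier of 26.1 kcal/mol in free energy (harmonic, 1 M) above the separated molecules at ωB97M-V/def2-TZVP//B3LYP-D3(BJ)/def2-SVP in the gas phase. The same change, applied to the second treatment, gives a barrier of 27.5 kcal/mol in free energy (low modes after Grimme, 1 M) above the separated molecules at ωB97M-V/def2-TZVP//B3LYP-D3(BJ)/def2-SVP in the gas phase.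

The last question is where the step leads. The step has a reaction energy that comes to -31.0 kcal/mol in electronic energy between the separate, relaxed molecules of the two sides at ωB97M-V/def2-TZVP//B3LYP-D3(BJ)/def2-SVP in the gas phase. The blind forecast of -30.0 kcal/mol for the reaction energy in electronic energy between the separate, relaxed molecules of the two sides at ωB97M-V/def2-TZVP//B3LYP-D3(BJ)/def2-SVP in the gas phase was 1.0 kcal/mol too high, which counts as a hit. The path carries a reaction energy that comes to -25.7 kcal/mol in electronic energy between the minima at the two ends of the path at ωB97M-V/def2-TZVP//B3LYP-D3(BJ)/def2-SVP in the gas phase. It also shows a reaction energy that comes to -21.0 kcal/mol in electronic energy between the minima at the two ends of the path at B3LYP-D3(BJ)/def2-SVP in the gas phase.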